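`CC(C)(C)/C(N)=N/C(=N/[S:6](=O)(=O)[N:5]1[CH2:3][CH2:2][O:1][CH2:7][CH2:4]1)N1C[C@@H](c2ccccc2)C(c2ccc(Cl)cc2)=N1`

Start with the rings and how they are joined. A morpholine ring hangs by its nitrogen N5 from the sulfonyl sulfur S6. At the far end of the molecule sits a pyrazoline ring, which carries a phenyl ring on its stereocentre and a para-chlorophenyl ring on the carbon of its carbon-nitrogen double bond. Between these ends runs an open chain: S6 bonds to a nitrogen, and that nitrogen is double-bonded to a central carbon. This carbon holds the pyrazoline through a ring nitrogen, and it also leads through another nitrogen to an amidine carbon bearing an amino group and a tert-butyl group. Here is the whole molecule: `CC(C)(C)/C(N)=N/C(=N/[S:6](=O)(=O)[N:5]1[CH2:3][CH2:2][O:1][CH2:7][CH2:4]1)N1C[C@@H](c2ccccc2)C(c2ccc(Cl)cc2)=N1`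

Behind structures and energies stands the neural network potential OrbMol v2. What moves here? The step is a morpholine ring passing out of its chair. Trace the atoms C3-C2-O1-C7-C4-N5 around the ring, and you see O1 across from N5, with N5 bonded back to C3. The sulfonyl group, with its pair of oxygens and the long chain behind it, hangs from N5 and rides along.

The drawing leaves several things open. Does S6 stand axial or equatorial on N5? S6 on N5 is equatorial in the starting chair. What shapes does the ring take at the two ends of the step? A chair lies at the start and a twist-boat at the end. How deep is the pucker along the way? The total pucker of the ring is 0.58 Å in the chair, 0.60 Å at the top and 0.75 Å in the twist-boat. And what happens to the geometry at N5? At the top the sum of the three bond angles at N5 comes to 335°; it is about 335° in the chair and about 345° in the twist-boat.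

The potential was built to copy ωB97M-V/def2-TZVPD. Now turn from shape to energy, and follow the path from the chair over the top to the twist-boat. What does the trip cost you? The zero is the starting form, with gas-phase electronic energy. The climb takes a 9.3 kcal/mol barrier. The path started from one initial conformer. Counted from the start, the final form is 4.3 kcal/mol higher. The ledger also carries 5.0 kcal/mol for the reverse step. This is the first leg of a ring inversion; the way on to the other chair was not computed.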